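`COC[CH2:7][OH:6].CC[N:5]=[C:9](C)C`

Start with the alcohol. C7 carries the hydroxyl oxygen O6, the hydrogen H7, a second hydrogen and a methylene group bearing a methoxy group, and O6 carries H6. On the imine, N5 carries an ethyl group, C9 carries two methyl groups, and a double bond joins N5 to C9. The reaction as drawn is `COC[CH2:7][OH:6].CC[N:5]=[C:9](C)C>>COC[CH:7]=[O:6].CC[NH:5][CH:9](C)C`. As drawn, from left to right, this step is an uncatalysed transfer of two hydrogens from an alcohol to an imine.

What must change? Two bonds form, H7-C9 and H6-N5, and two break, H7-C7 and O6-H6. C7-O6 rises to a double bond, and C9-N5 drops to a single bond.

Before a height can mean anything, a sceptic must know where the structures come from. The saddle point and the minima on both sides were optimised at B3LYP-D3(BJ)/def2-SVP in the gas phase. Every other level named here is a single point on those structures. Energies are given in electronic energy at B3LYP-D3(BJ)/def2-SVP in the gas phase and a barrier is counted from the separated molecules, unless something else is named. Three questions remain open. How high is the saddle point at the geometry's own level? What do the other levels give for these structures? How far does each of those numbers stand from the first?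

The calculation finds a 17.1 kcal/mol barrier at B3LYP-D3(BJ)/def2-SVP in the gas phase, in electronic energy, above the separated molecules for this step. The other levels come in order of their names, one functional after another, one basis set after another. The saddle point then carries a 26.9 kcal/mol barrier at B3LYP/6-31G(d)//B3LYP-D3(BJ)/def2-SVP in the gas phase, in electronic energy, above the separated molecules. The next level yields an 18.9 kcal/mol barrier at B3LYP-D3(BJ)/6-31G(d)//B3LYP-D3(BJ)/def2-SVP in the gas phase, in electronic energy, above the separated molecules. And what of the remaining basis set? There the step has a 22.7 kcal/mol barrier at B3LYP-D3(BJ)/def2-TZVP//B3LYP-D3(BJ)/def2-SVP in the gas phase, in electronic energy, above the separated molecules.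

What separates the alcohol and the imine from the aldehyde and the amine? The geometry's own level gives a -0.2 kcal/mol reaction energy at B3LYP-D3(BJ)/def2-SVP in the gas phase, in electronic energy, between the separate, relaxed molecules of the two sides. The next entry is a 0.3 kcal/mol reaction energy at B3LYP/6-31G(d)//B3LYP-D3(BJ)/def2-SVP in the gas phase, in electronic energy, between the separate, relaxed molecules of the two sides. Then comes a -0.5 kcal/mol reaction energy at B3LYP-D3(BJ)/6-31G(d)//B3LYP-D3(BJ)/def2-SVP in the gas phase, in electronic energy, between the separate, relaxed molecules of the two sides. The remaining level yields a 1.1 kcal/mol reaction energy at B3LYP-D3(BJ)/def2-TZVP//B3LYP-D3(BJ)/def2-SVP in the gas phase, in electronic energy, between the separate, relaxed molecules of the two sides.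

One question is still open: how far does each barrier stand from the one at the geometry's own level? Take the levels in the same order. Here, set against B3LYP-D3(BJ)/def2-SVP, B3LYP/6-31G(d)//B3LYP-D3(BJ)/def2-SVP raises the barrier, counted from the separated molecules, by 9.8 kcal/mol; both barriers are in electronic energy in the gas phase. Next, set against B3LYP-D3(BJ)/def2-SVP, B3LYP-D3(BJ)/6-31G(d)//B3LYP-D3(BJ)/def2-SVP raises the barrier, counted from the separated molecules, by 1.8 kcal/mol; both barriers are in electronic energy in the gas phase. Then, set against B3LYP-D3(BJ)/def2-SVP, B3LYP-D3(BJ)/def2-TZVP//B3LYP-D3(BJ)/def2-SVP raises the barrier, counted from the separated molecules, by 5.6 kcal/mol; both barriers are in electronic energy in the gas phase.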